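`[H]/N=[C:8](/[C:3](O)=[O:1])[C:7](N)=O`

C7-O1 forms and C7-C8 breaks in this reaction: `[H]/N=[C:8](/[C:3](O)=[O:1])[C:7](N)=O>>N=[C:8]=[C:3](O)[O:1][C:7](N)=O`. The steps classed with this one are steps that start from one molecule, taken from two public data sets and computed anew; they share one pattern of bonds with it: a carbon-oxygen bond forms, a carbon-carbon bond breaks, a carbon-carbon single bond becomes a double bond and a carbon-oxygen double bond becomes a single bond. The class takes in which changing bonds share an atom and leaves out all else in a structure; in size the members go up to 10 non-hydrogen atoms.

The reactant is a small open-chain molecule built around C8. This carbon has a double bond to an imine nitrogen, and that nitrogen bears one hydrogen. C8 has two carbon neighbours. One is C3, the carbon of a carboxylic acid group, with its hydroxyl group and its carbonyl oxygen O1. The other is C7, the carbon of a primary amide group, with its amino group and its own carbonyl oxygen. As drawn, O1 stands three bonds from C7, by way of C3 and C8. In the same step, C3-C8 rises to a double bond and C3-O1 drops to a single bond. At the saddle point, C3, C8, C7 and O1 make up a ring of four atoms. The product is a ketenimine: C8 now bears two double bonds, one to the nitrogen and one to C3, and has no other neighbour. C3 now bears its hydroxyl group and O1, and O1 is the link to C7, the carbonyl carbon of a new carbamate group.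

The two barriers told here count from the minimum at the reactant end of the path; in this class one molecule passes through the saddle point; all at B3LYP-D3(BJ)/def2-SVP in the gas phase, the geometries and harmonic frequencies too. The energy that vibrations keep at absolute zero, the zero-point energy, differs between starting point and saddle point: that difference is added to the electronic barrier. In electronic energy the barrier is 81.5 kcal/mol, with zero-point energy 78.8 kcal/mol: this step's correction comes to -2.7 kcal/mol. -2.4 kcal/mol is the median correction over 244 of the class's steps, and -3.3 kcal/mol to -1.3 kcal/mol holds four in five of them; the step told here lies inside that range. To estimate a further step of this class, take 2.4 kcal/mol off its electronic barrier and expect to be within 1.1 kcal/mol, as for at least four in five counted steps. 81.5 kcal/mol less 2.4 kcal/mol leaves 79.1 kcal/mol; computed: 78.8 kcal/mol; the gap, 0.3 kcal/mol, lies inside the margin.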